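`O=C1C[C:9](=O)[O:3][CH2:2]1`

Which of the bonds C9-H2, C2-H2, C9-O3 and C2-O3 have to be made or broken in `O=C1C[C:9](=O)[O:3][CH2:2]1>>O=C(C[CH:9]=O)[CH:2]=[O:3]`, and what barrier does the step have? The bonds that change in this step: a carbon-hydrogen bond forms, a carbon-hydrogen bond breaks, a carbon-oxygen bond breaks and a carbon-oxygen single bond becomes a double bond; the members of its class, steps that start from one molecule, drawn from two public data sets and recomputed here, share this pattern. In the steps of one class the same bonds change and the same ones share an atom; the members have at most 9 non-hydrogen atoms. C9-H2 has to be made, C2-H2 and C9-O3 have to be broken, and C2-O3 rises to a double bond. The reactant is a five-membered cyclic ester with a ketone in its ring, and the ring runs through C9, O3, C2, the ketone carbon and an unlabelled methylene carbon. C9 is the ester carbonyl carbon, bonded to its carbonyl oxygen, to O3 and to that methylene carbon. O3 is the ring oxygen of the ester, joined to C9 and C2. C2 is a second methylene carbon, bearing H2 and one further hydrogen, and it is bonded to the ketone carbon. At the saddle point C9, H2, C2 and O3 form a ring of four atoms. The product is an open chain with a ketone between two aldehyde groups: C9 now bears the former H2 and its carbonyl oxygen, and C2 bears O3 as its carbonyl oxygen and one hydrogen. Counted from the minimum at the reactant end of the path: electronic energies, gas phase, geometries from B3LYP-D3(BJ)/def2-SVP throughout. Between B3LYP-D3(BJ)/def2-SVP and ωB97M-V/def2-TZVP this step's barrier moves by +2.4 kcal/mol: from 84.4 kcal/mol to 86.8 kcal/mol. For that change the class's median is +2.5 kcal/mol over 64 steps computed alike; eight of ten lie between +1.3 kcal/mol and +4.9 kcal/mol; this step lies inside that span. For a next step of this class computed alike: add the class's median to the barrier at B3LYP-D3(BJ)/def2-SVP and allow for 2.4 kcal/mol: in eight of ten or more of these steps the sum lay that near the barrier at ωB97M-V/def2-TZVP. Taken as it is, this step's barrier at B3LYP-D3(BJ)/def2-SVP misses the one at ωB97M-V/def2-TZVP by 2.4 kcal/mol; adding the median gives 86.9 kcal/mol and leaves 0.1 kcal/mol: within the allowance. The 64 steps counted include this step.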